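What could the forecaster see, and what not? It had the drawn structures, the list of bonds that change, and the method. It had no length, no bond order and no energy from the calculation.

What do the structures show? The reactants are the amine `CC[CH:6](C)[NH2:4]` and its partner `[O:7]=[NH:1]`. The products are the imine `[H]/[N:4]=[C:6](\C)CC` and `[NH2:1][OH:7]`. Between the two drawings C6-H6 breaks and N4-H4 breaks, while O7-H6 forms and N1-H4 forms. C6-N4 rises to a double bond, and N1-O7 drops to a single bond. The reacting atoms C6, H6, O7, N1, H4 and N4 form a ring of six atoms at the transition state.

How did the forecaster reason toward the look of the transition state? The forecaster judged the nitrogen-oxygen double bond to be weak and a good taker of hydrogen. It reasoned that saturating this bond should release more energy than the amine's dehydrogenation should cost. The forecaster concluded that the step should be clearly exothermic, and it expected a transition state close to the reactant side, an early one.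

What did it think about the two lengths? The forecaster argued that the two alkyl groups on C6 and the lone pair on N4 should support positive character growing at C6. It expected the breaking of C6-H6 to be the harder event, and it expected this bond to be moderately stretched at the transition state. The forecaster pictured H4 sitting mainly on N4 there, so that N1-H4 should be long.

And the barrier? The forecaster thought that placing a hydride-like hydrogen on oxygen should add something to the barrier. It assumed that the close contact in the cyclic arrangement and the character of the functional should pull the number down. Its guess was a value inside the range it expected for double transfers of this kind.

The RGD1 data set gives the saddle point and the energies: electronic energies at B3LYP-D3/TZVP in the gas phase, each side as the set optimised it, each molecule on its own. Ours, on the set's geometries, are the bond orders (Wiberg, IAO basis) and the IAO charges, at B3LYP-D3(BJ)/def2-SVP. The set assigned the saddle point to this reaction with a trained classifier, and it reports no path followed from it at a DFT level.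

Where does H6 sit at the saddle point? The optimised structure has C6-H6 measuring 1.42 Å at the transition state and O7-H6 measuring 1.16 Å. On the carbon side of this transfer, the forecast of 1.30 Å for C6-H6 came out 0.12 Å too short, which counts as a hit.

Where does H4 sit? The same structure shows N4-H4 measuring 1.13 Å and N1-H4 measuring 1.49 Å. The forecast of 1.55 Å for N1-H4 came out 0.06 Å too long, which counts as a hit.

How far has each bond come? For the hydrogen that goes to oxygen, C6-H6 has made 63% of its change in bond order, and O7-H6 has made 62% of its change in bond order. For the hydrogen between the two nitrogen atoms, N4-H4 has made 31% of its change in bond order, and N1-H4 has made 30% of its change in bond order. The two bonds of the frame stand at a C6-N4 bond order of 1.30 and an N1-O7 bond order of 1.28. Over the whole ring, the four forming and breaking bonds have made 47% of their change in bond order on average, with a synchronicity of 0.77 at the transition state. As to the position of the saddle point, the blind forecast that the transition state would be early does not hold: the transition state is central.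

How do the two sides compare in energy? The calculation finds a reaction energy that comes to -18.7 kcal/mol. The way back has a reverse barrier of 37.8 kcal/mol above the separate products.

How high is the forward climb? The data set has a barrier above the separate reactants that comes to 19.1 kcal/mol. Against this number, the blind forecast of 14.0 kcal/mol for the barrier came out 5.1 kcal/mol too low.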